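`CC(C)/[CH:3]=[S+:9]/[O-:1].CN(C)C(=O)[CH:5]=[CH2:8]>>CC(C)[C@@H:3]1[S:9][O:1][CH2:8][C@H:5]1C(=O)N(C)C`

`CC(C)/[CH:3]=[S+:9]/[O-:1].c1csc([CH:5]=[CH2:8])c1>>CC(C)[C@H:3]1[S:9][O:1][CH2:8][C@@H:5]1c1cccs1`

The two reactions drawn here belong to one class: read from left to right, each is a 1,3-dipolar cycloaddition of a sulfine (a thiocarbonyl oxide) to an alkene.

The single change between the two structures is the group on C5, an alkene carbon that acquires a new bond in the reaction. In the dimethylcarbamoyl member, C5 carries a carbonyl carbon that bears a dimethylamino nitrogen. In the 2-thienyl member, C5 carries a thiophene ring, attached through the ring carbon next to its sulfur. The remaining atoms are common to both reactions. The sulfine is an open chain of C3, S9 and O1, with a double bond C3-S9, a formal positive charge on S9 and a formal negative charge on O1; C3 also bears one hydrogen and an isopropyl group. The alkene partner has the double bond C5-C8, and C8 is its unsubstituted methylene end. Two bonds form, C3-C5 and O1-C8, while C3-S9 and C5-C8 each drop to a single bond. Each product is a saturated five-membered ring running C3, S9, O1, C8, C5 and back to C3, with sulfur and oxygen adjacent and the formal charges gone. In this ring, the isopropyl group stands on C3 and the varied group on the neighbouring C5.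

At 1.0 kcal/mol or less a gap counts as too close to call; the geometries come from B3LYP-D3(BJ)/def2-SVP for both kinds of energy, the harmonic frequencies from the same level; for either member a barrier is the height above the separated molecules; every barrier below is computed at B3LYP-D3(BJ)/def2-SVP in the gas phase; 298.15 K and 1 atm, ideal gas, are the conditions of the free energies; at the saddle point the two molecules move as one: of two molecules' translation and rotation only one molecule's is left, and the free energy counts that loss where the electronic energy does not. Each member's transition state is the exo one; the endo paths are not compared here.

In electronic energy the barrier is 5.6 kcal/mol for the dimethylcarbamoyl member and 8.3 kcal/mol for the 2-thienyl member: the dimethylcarbamoyl member has the lower one, by 2.7 kcal/mol.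

The barriers in free energy are 22.1 kcal/mol for the dimethylcarbamoyl member and 23.0 kcal/mol for the 2-thienyl member: 0.9 kcal/mol apart, and so too close to call.

With the change of the kind of energy the dimethylcarbamoyl member's barrier moves by +16.5 kcal/mol and the 2-thienyl member's by +14.7 kcal/mol; the gap, the 2-thienyl member's barrier less the dimethylcarbamoyl member's, goes from +2.7 kcal/mol to +0.9 kcal/mol: a move of 1.8 kcal/mol.

Across 436 counted pairs of 356 reactions in this class, by size, the median move is 14.8 kcal/mol for a barrier and 0.4 kcal/mol for a gap, and eight gaps of ten move by 0.8 kcal/mol or less; 297 of the pairs have a gap that is called in electronic energy: in free energy the order is kept in 245 of these, turned round in none and too close to call in 52; the count holds this pair too.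

If a further pair of this class is in question, the gap in free energy is usually found within 0.8 kcal/mol of the gap in electronic energy; the barriers themselves move at least twice as far: 14.8 kcal/mol in the median against 0.4 kcal/mol; none of these numbers says how accurate the harmonic treatment is.

For this pair the gap's move is 1.8 kcal/mol: beyond the 0.8 kcal/mol of eight in ten; the dimethylcarbamoyl member has the lower barrier in electronic energy; in free energy the two are too close to call.

How often such an estimate holds was counted on some computed cases of the class; for further cases it may hold less often.

Oxidised sulfur needs a larger basis than def2-SVP. Outside that comparison, on the same geometries, the more reliable ωB97M-V/def2-TZVP gives electronic barriers of 17.8 kcal/mol for the dimethylcarbamoyl member and 20.2 kcal/mol for the 2-thienyl member.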